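`CC(=O)O[CH2:8][CH2:1][S@:6](C)=[O:2]>>CC(=O)O[CH:8]=[CH2:1].C[S:6][OH:2]`

`C[S@:6](=[O:2])[CH2:1][CH2:8]C(F)(F)F>>C[S:6][OH:2].FC(F)(F)[CH:8]=[CH2:1]`

The two reactions drawn here belong to one class: read from left to right, each is a sulfoxide syn elimination.

Both reactions start from a methyl sulfoxide: S6 carries a methyl group and a double bond to O2, and it is joined through C1 to C8, which holds H8. In both, the sulfoxide oxygen takes the hydrogen from C8: H8-O2 forms, H8-C8 breaks and C1-S6 breaks, while C8-C1 rises to a double bond and S6-O2 drops to a single bond. The one change is the group on C8. The 2-acetoxyethyl member has an acetoxy group there, bonded through its ester oxygen, and the 3,3,3-trifluoropropyl member has a trifluoromethyl group. Either way, that group stands directly on the carbon whose bond to H8 breaks. One product is common to both: methanesulfenic acid, with the methyl group and O2 on S6 and the former H8 on O2. The alkene is vinyl acetate from the 2-acetoxyethyl member and 3,3,3-trifluoropropene from the 3,3,3-trifluoropropyl member.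

Every barrier below is an electronic energy in the gas phase; both members' barriers are counted from the reactant at its lowest located minimum; each structure is the one optimised at B3LYP-D3(BJ)/def2-SVP, whatever the level of its energy; which barrier is the lower is said only for gaps over 1.0 kcal/mol.

At M06-2X/def2-TZVP the calculation gives 38.0 kcal/mol for the 2-acetoxyethyl member and 32.4 kcal/mol for the 3,3,3-trifluoropropyl member: the 3,3,3-trifluoropropyl member has the lower barrier, by 5.6 kcal/mol.

The 2-acetoxyethyl member's barrier stands at 39.0 kcal/mol and the 3,3,3-trifluoropropyl member's at 33.9 kcal/mol at ωB97M-V/def2-TZVP; between the two lies a gap of 5.1 kcal/mol, the 3,3,3-trifluoropropyl member being the lower.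

The change from M06-2X/def2-TZVP to ωB97M-V/def2-TZVP moves the 2-acetoxyethyl member's barrier by +1.0 kcal/mol and the 3,3,3-trifluoropropyl member's by +1.5 kcal/mol; the 3,3,3-trifluoropropyl member's barrier less the 2-acetoxyethyl member's makes a gap of -5.6 kcal/mol before the change and of -5.1 kcal/mol after, a move of 0.5 kcal/mol.

With 72 pairs of 66 reactions of this class counted, the sizes of the moves have these medians: 1.7 kcal/mol for a barrier, 0.1 kcal/mol for a gap; for eight of ten gaps the move is 0.4 kcal/mol or less; 55 of the pairs have a gap that is called at M06-2X/def2-TZVP: at ωB97M-V/def2-TZVP the order is kept in 55 of these, turned round in none and too close to call in none; this pair is among those counted.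

For a further pair of this class, carry the gap over from M06-2X/def2-TZVP to ωB97M-V/def2-TZVP unchanged and allow 0.4 kcal/mol, which covers eight cases of ten; the barriers themselves move at least twice as far: 1.7 kcal/mol in the median against 0.1 kcal/mol; these numbers are on the change of level alone, not on how true either level is.

Worked on this pair: a move of 0.5 kcal/mol, beyond the allowance of 0.4 kcal/mol; the order of the two holds, with the 3,3,3-trifluoropropyl member the lower at M06-2X/def2-TZVP as at ωB97M-V/def2-TZVP.

How often such an estimate holds was counted on some computed cases of the class; for further cases it may hold less often.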